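Next to the reacting atoms of `COC(=O)C[C:1]#[N+:5][S-:9].c1coc([CH:2]=[CH2:7])n1>>COC(=O)C[C:1]1=[N:5][S:9][CH2:7][C@H:2]1c1ncco1` sit two groups: on C1 a methylene carbon that carries a methyl ester, and on C2 an oxazole ring, bonded through its carbon between oxygen and nitrogen.

The step drawn here, read from left to right, is a 1,3-dipolar cycloaddition of a nitrile sulfide to an alkene.

What are the two molecules on the left? The nitrile sulfide, `COC(=O)C[C:1]#[N+:5][S-:9]`, has C1 triply bonded to N5 and N5 singly bonded to S9, with a formal positive charge on N5 and a formal negative charge on S9. The alkene, `c1coc([CH:2]=[CH2:7])n1`, has its double bond between C2 and C7. C2 carries one hydrogen and the oxazole ring, and C7 is the terminal carbon, with two hydrogens.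

What stands on the right? The product, `COC(=O)C[C:1]1=[N:5][S:9][CH2:7][C@H:2]1c1ncco1`, is one molecule with a new five-membered ring, made up of C1, N5, S9, C7 and C2, and it carries no formal charges.

Which bonds are new, and which are gone? Two bonds are new: C1-C2 forms between the nitrile carbon and the inner alkene carbon, and S9-C7 forms between sulfur and the terminal carbon. No bond breaks as drawn. C2-C7 drops to a single bond, and C1-N5, drawn triple on the left, is drawn double on the right.

What sits at the reacting atoms in the product? C2 is a stereocentre, drawn with one configuration and bearing a hydrogen, the oxazole ring, C1 and C7. C7 is a ring methylene bonded to S9.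

All energies are electronic energies in the gas phase; both levels are run on one set of geometries, from B3LYP-D3(BJ)/def2-SVP; each reaction energy is taken between the separate, relaxed molecules of the two sides.

From B3LYP-D3(BJ)/def2-SVP to B3LYP-D3(BJ)/def2-TZVP this step's reaction energy goes from -44.6 kcal/mol to -40.5 kcal/mol; that is a shift of +4.1 kcal/mol.

For this class (792 counted steps), the median shift is +3.6 kcal/mol, with eight of ten between +2.7 kcal/mol and +4.7 kcal/mol; this step, one of those counted, lies inside that span.

With a further step of this class in hand, its reaction energy at B3LYP-D3(BJ)/def2-SVP plus 3.6 kcal/mol stands for the one at B3LYP-D3(BJ)/def2-TZVP; the margin is 1.1 kcal/mol, as far as that span reaches from the median; such a margin covers the move from one level to the other and says nothing of the error left at the second.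

For this step the rule yields -44.6 kcal/mol plus 3.6 kcal/mol, that is -41.0 kcal/mol; at B3LYP-D3(BJ)/def2-TZVP the calculation gives -40.5 kcal/mol; 0.5 kcal/mol apart, inside the margin. With the geometries unchanged, a better level, ωB97M-V/def2-TZVP, gives this step a reaction energy of -53.1 kcal/mol.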